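Fluoro member: `Br/[CH:8]=[CH:4]/[CH:1]=[CH2:6].COC(=O)[C:2](F)=[CH2:9]>>COC(=O)[C@@:2]1(F)[C@H:8](Br)[CH:4]=[CH:1][CH2:6][CH2:9]1`

Bromo member: `Br/[CH:8]=[CH:4]/[CH:1]=[CH2:6].COC(=O)[C:2](Br)=[CH2:9]>>COC(=O)[C@@:2]1(Br)[C@H:8](Br)[CH:4]=[CH:1][CH2:6][CH2:9]1`

Each of the two reactions drawn here, read from left to right, is a Diels-Alder reaction.

One atom differs between the two drawings: the fluoro member has fluorine on C2 of the dienophile, and the bromo member has bromine there. C2 gains a bond in the reaction, so the varied group sits directly on a reacting atom. Everything else is shared. The diene in both is a butadiene, chain C8, C4, C1, C6, with a bromine on the end carbon C8 and a bare methylene end at C6. The dienophile is a methyl acrylate: C9 is its methylene end, and C2 carries the halogen and the methyl ester group.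

In both members C6-C9 forms and C8-C2 forms, and no bond is drawn as breaking outright. C9-C2 drops to a single bond, C6-C1 drops to a single bond, C4-C8 drops to a single bond, and C1-C4 rises to a double bond. Each product is a cyclohexene with ring atoms C2, C8, C4, C1, C6, C9. C8 keeps its bromine and is now a stereocentre next to C2. C2 is a stereocentre too, holding the ester group plus fluorine in the fluoro member's product and plus bromine in the bromo member's.

Either member's barrier starts from the separated molecules; the barriers are told in electronic energy, in the gas phase; at 1.0 kcal/mol or less a gap counts as too close to call; both levels are asked on one set of geometries, optimised at B3LYP-D3(BJ)/def2-SVP.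

The barriers at B3LYP-D3(BJ)/def2-SVP are 10.7 kcal/mol for the fluoro member and 7.9 kcal/mol for the bromo member; the gap is 2.8 kcal/mol, and the lower barrier is the bromo member's.

At B3LYP-D3(BJ)/def2-TZVP the calculation gives 14.8 kcal/mol for the fluoro member and 12.0 kcal/mol for the bromo member: the two lie 2.8 kcal/mol apart, and the bromo member has the lower barrier.

The change from B3LYP-D3(BJ)/def2-SVP to B3LYP-D3(BJ)/def2-TZVP moves the fluoro member's barrier by +4.1 kcal/mol and the bromo member's by +4.1 kcal/mol: taken as the bromo member's barrier less the fluoro member's, the gap is -2.8 kcal/mol before the change and after, no move to the tenth.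

With 3,505 pairs of 3,749 reactions of this class counted, the median size of a barrier's move is 4.1 kcal/mol, that of a gap's move 0.3 kcal/mol; 0.7 kcal/mol or less holds for eight of ten gaps; of the 2,051 pairs whose gap is called at B3LYP-D3(BJ)/def2-SVP, the order is kept at B3LYP-D3(BJ)/def2-TZVP by 1,809, turned round by 2 and too close to call for 240; this pair is one of those counted.

Where a further pair of the class comes in, carry the gap over from B3LYP-D3(BJ)/def2-SVP to B3LYP-D3(BJ)/def2-TZVP unchanged and allow 0.7 kcal/mol, which covers eight cases of ten; the barriers themselves move at least twice as far: 4.1 kcal/mol in the median against 0.3 kcal/mol; these numbers leave aside how near either level comes to the truth.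

The gap of this pair moves by 0.0 kcal/mol, which lies within the 0.7 kcal/mol of eight in ten; the pair's order holds: the bromo member has the lower barrier at B3LYP-D3(BJ)/def2-SVP and at B3LYP-D3(BJ)/def2-TZVP.

How often such an estimate holds was counted on some computed cases of the class; for further cases it may hold less often.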